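The structures as drawn come first: `c1ccc([C:8]#[N+:5][CH2-:2])cc1.Fc1cccc([C:6]#[CH:1])c1>>Fc1cccc([C:6]2=[CH:1][CH2:2][N:5]=[C:8]2c2ccccc2)c1`. C8 carries a phenyl ring and is triply bonded to N5, which bears a formal positive charge. C2 is a bare methylene end with a formal negative charge. On the other molecule, C6 carries the ring with the fluorine, and C1 carries only a hydrogen.

What has to happen? Two bonds form, C8-C6 and C2-C1. The product holds a five-membered ring. The step drawn here, read from left to right, is a 1,3-dipolar cycloaddition of a nitrile ylide to an alkyne.

What would one look for before any calculation? One would expect a nitrile ylide to be among the most reactive dipoles. The forecaster reasoned that a small gap between the frontier orbitals of ylide and alkyne would keep the barrier down. The forecaster judged that the phenyl ring on C8 would delay the dipole slightly. The fluorine was thought to trim the barrier a little. The forecaster reasoned that two new sigma bonds and the loss of the dipole's charge separation would carry the step downhill.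

How high is the climb? Energies are given in electronic energy at ωB97M-V/def2-TZVP//B3LYP-D3(BJ)/def2-SVP in the gas phase, unless something else is named, and a barrier is counted from the separated molecules. On that footing the calculation has a 7.8 kcal/mol barrier in electronic energy above the separated molecules at ωB97M-V/def2-TZVP//B3LYP-D3(BJ)/def2-SVP in the gas phase. The blind forecast of 8.0 kcal/mol for the barrier in electronic energy above the separated molecules at ωB97M-V/def2-TZVP//B3LYP-D3(BJ)/def2-SVP in the gas phase came out 0.2 kcal/mol too high, which counts as a hit.

What does the kind of energy do to that figure? Zero-point energy is the first correction, and with it the saddle point shows an 8.2 kcal/mol barrier in electronic energy with zero-point energy above the separated molecules at ωB97M-V/def2-TZVP//B3LYP-D3(BJ)/def2-SVP in the gas phase. Enthalpy comes next, with an 8.1 kcal/mol barrier in enthalpy above the separated molecules at ωB97M-V/def2-TZVP//B3LYP-D3(BJ)/def2-SVP in the gas phase. Free energy brings a 21.1 kcal/mol barrier in free energy (harmonic, 1 atm) above the separated molecules at ωB97M-V/def2-TZVP//B3LYP-D3(BJ)/def2-SVP in the gas phase.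

The soft vibrations can be handled in another way. The treatment of low modes after Grimme places each vibration's entropy between that of a harmonic oscillator and that of a free rotor, the softer vibrations sitting nearer the rotor, while zero-point energy and enthalpy stay harmonic. With it the calculation arrives at a 22.4 kcal/mol barrier in free energy (low modes after Grimme, 1 atm) above the separated molecules at ωB97M-V/def2-TZVP//B3LYP-D3(BJ)/def2-SVP in the gas phase.

What of the standard state? The harmonic treatment then has a 19.3 kcal/mol barrier in free energy (harmonic, 1 M) above the separated molecules at ωB97M-V/def2-TZVP//B3LYP-D3(BJ)/def2-SVP in the gas phase. The treatment after Grimme has a 20.5 kcal/mol barrier in free energy (low modes after Grimme, 1 M) above the separated molecules at ωB97M-V/def2-TZVP//B3LYP-D3(BJ)/def2-SVP in the gas phase.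

From where is the count made? The two molecules can also be taken from the complex that they form. That zero yields a 14.5 kcal/mol barrier in electronic energy above the complex of the two partners at ωB97M-V/def2-TZVP//B3LYP-D3(BJ)/def2-SVP in the gas phase. For free energy it yields a 16.3 kcal/mol barrier in free energy (harmonic, 1 atm) above the complex of the two partners at ωB97M-V/def2-TZVP//B3LYP-D3(BJ)/def2-SVP in the gas phase. With the low modes after Grimme, the same zero yields a 15.5 kcal/mol barrier in free energy (low modes after Grimme, 1 atm) above the complex of the two partners at ωB97M-V/def2-TZVP//B3LYP-D3(BJ)/def2-SVP in the gas phase.

Where does the step lead? The path closes with a reaction energy of -88.8 kcal/mol in electronic energy between the minima at the two ends of the path at ωB97M-V/def2-TZVP//B3LYP-D3(BJ)/def2-SVP in the gas phase. The same path also shows a reaction energy of -82.4 kcal/mol in electronic energy between the minima at the two ends of the path at B3LYP-D3(BJ)/def2-SVP in the gas phase. The two sides show a reaction energy of -95.4 kcal/mol in electronic energy between the separate, relaxed molecules of the two sides at ωB97M-V/def2-TZVP//B3LYP-D3(BJ)/def2-SVP in the gas phase. The blind forecast of -65.0 kcal/mol for the reaction energy in electronic energy between the separate, relaxed molecules of the two sides at ωB97M-V/def2-TZVP//B3LYP-D3(BJ)/def2-SVP in the gas phase came out 30.4 kcal/mol too high.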